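The same two molecules can join in two ways. One is `CC(=O)[N-:7][N+:6](C)=[CH2:2]`, a chain in which the methylene end C2 is double-bonded to N6, N6 bears a methyl group and the positive charge, and N7 bears the negative charge and an acetyl group. The other is the terminal alkyne `Clc1ccc([C:3]#[CH:9])cc1`, in which C3 carries the chlorophenyl ring and C9 carries hydrogen. C2 and N7 are the two termini of the chain, C3 and C9 are the two carbons of the triple bond, and each terminus must find one alkyne carbon. That pairing is what differs between the paths. The substituted carbon at nitrogen path, `CC(=O)[N-:7][N+:6](C)=[CH2:2].Clc1ccc([C:3]#[CH:9])cc1>>CC(=O)[N:7]1[N:6](C)[CH2:2][CH:9]=[C:3]1c1ccc(Cl)cc1`, forms C2-C9 and N7-C3, and the aryl-bearing C3 ends up on N7. The substituted carbon at carbon path, `CC(=O)[N-:7][N+:6](C)=[CH2:2].Clc1ccc([C:3]#[CH:9])cc1>>CC(=O)[N:7]1[N:6](C)[CH2:2][C:3](c2ccc(Cl)cc2)=[CH:9]1`, forms C2-C3 and N7-C9, and the aryl-bearing C3 ends up on C2. Each product holds a five-membered ring with its two nitrogens adjacent. On both paths C2-N6 drops to a single bond, and the former triple bond between C3 and C9 stands as the ring double bond.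

What do the two saddle points look like? How far has each new bond come there, and do the two new bonds of a path keep pace? How high is each barrier, and which of the two is the lower one?

By bond order is meant the Wiberg bond order in the IAO basis, at B3LYP-D3(BJ)/def2-SVP. For the pairing of C2 with C9 and N7 with C3, the optimised structure has lengths of 2.08 Å for C2-C9 and 2.69 Å for N7-C3 at the transition state of the substituted carbon at nitrogen path. The two forming bonds have made 25% of their change in bond order on average. For the pairing of C2 with C3 and N7 with C9, the optimised structure has lengths of 2.36 Å for C2-C3 and 2.15 Å for N7-C9 at the transition state of the substituted carbon at carbon path. The two forming bonds have made 26% of their change in bond order on average.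

With both saddle points in view, the question of height comes next. Here the level is ωB97M-V/def2-TZVP//B3LYP-D3(BJ)/def2-SVP in the gas phase, energies are told in electronic energy and a barrier is measured from the separated molecules, save where something else is named. In the calculation, going from the substituted carbon at nitrogen path to the substituted carbon at carbon path raises the barrier in electronic energy above the separated molecules at ωB97M-V/def2-TZVP//B3LYP-D3(BJ)/def2-SVP in the gas phase by 3.6 kcal/mol, from 9.6 kcal/mol to 13.2 kcal/mol. On these barriers, the substituted carbon at nitrogen path is favoured over the substituted carbon at carbon path, of the paths computed.

What sets the two transition states apart? Overall progress of the new bonds comes up for comparison here. The mean share of their change in bond order that the two forming bonds have made at the transition state of the substituted carbon at nitrogen path, 25%, and that at the transition state of the substituted carbon at carbon path, 26%, are about the same. How evenly do the two new bonds of each path share that progress? The synchronicity at the transition state of the substituted carbon at nitrogen path, 0.49, is smaller than that at the transition state of the substituted carbon at carbon path, 0.93. Within each path, the two new bonds can be set side by side. C2-C9 is further along than N7-C3 at the transition state of the substituted carbon at nitrogen path, and at the transition state of the substituted carbon at carbon path, N7-C9 and C2-C3 are about equally far along. And the position of the saddle points along the paths? The transition state is early in both paths.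

The two products differ in where the aryl ring stands. For these two ring compounds, the reaction energy in electronic energy between the separate, relaxed molecules of the two sides at ωB97M-V/def2-TZVP//B3LYP-D3(BJ)/def2-SVP in the gas phase on the substituted carbon at nitrogen path, -62.1 kcal/mol, is higher than that on the substituted carbon at carbon path, -63.9 kcal/mol. For comparison, the barrier in electronic energy above the separated molecules at B3LYP-D3(BJ)/def2-SVP in the gas phase on the substituted carbon at nitrogen path, 3.5 kcal/mol, is lower than that on the substituted carbon at carbon path, 8.1 kcal/mol.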